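Question: in the addition drawn as `CC(C)[N:7]=[N+:9]=[N-:2].C[C:1](C)=[CH2:8]>>CC(C)[N:7]1[N:9]=[N:2][C:1](C)(C)[CH2:8]1`, does the charge on the central nitrogen of the azide group change most on the way to the transition state?

Answer. An isopropyl azide meets an alkene that has two methyl groups on one carbon and a methylene end. Two bonds form, N7-C8 and N2-C1, and a five-membered ring with a nitrogen-nitrogen double bond closes. In the calculation at the reactant end of the path the two partners lie side by side in one complex.

The IAO charges on the labelled atoms, at B3LYP-D3(BJ)/def2-SVP, in e, each at the reactant end of the path, at the transition state and at the product end: N7 -0.30, -0.21, -0.11; N9 0.33, 0.18, -0.04; N2 -0.21, -0.19, -0.22; C8 -0.33, -0.26, -0.17; C1 0.05, 0.03, 0.12. The calculation finds that among the labelled atoms N9 has become more negative by 0.15 e on the way to the transition state, more than any other. N9 is the middle nitrogen of the azide group, drawn with a formal positive charge between N7, which bears the isopropyl group, and the terminal N2.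

Again reactant end, transition state, product end of the path: the Wiberg orders (IAO basis, at B3LYP-D3(BJ)/def2-SVP) of the bonds that change: N7-C8 0.00, 0.34, 0.98; N2-C1 0.00, 0.33, 0.95; N7-N9 1.55, 1.43, 1.16; C8-C1 1.91, 1.53, 0.98; N9-N2 2.28, 2.08, 1.80. The synchronicity at the transition state is 0.99: it is counted only over the bonds that form or break (N7-C8 and N2-C1), not over those that only change their order, and 1 would mean that all of them have gone through the same share of their change in bond order. N2-C1 joins the terminal nitrogen of the azide group to the alkene carbon that bears the two methyl groups, and N2-C1 makes up 59% of the stretching of the two forming bonds in the transition state's imaginary mode (397i cm-1): the largest share. Added up over the changing bonds that end at one atom, the Wiberg orders at the reactant end of the path, at the transition state and at the product end come to: N9 (N7-N9 and N9-N2): 3.83, 3.51, 2.96, at the transition state neither lowest nor highest by as much as 0.10. The ring closure of the azide group onto the alkene double bond comes out with a 21.9 kcal/mol barrier in electronic energy above the separated molecules at ωB97M-V/def2-TZVP//B3LYP-D3(BJ)/def2-SVP in the gas phase.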